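`Cc1cccc(OC[C:6](C2(O)CCC2)=[O:3])c1.[IrH+:7]<-1<-2<-3<-4<-5([O:2]CC[NH:1]1C)<-[cH]1[cH]2[cH]3[cH]5[cH-]41`

On both sides of this step the cyclopentadienyl ring stays on Ir7, the ethylene link between O2 and N1 stays whole, the methyl group stays on N1, and the methylphenoxymethyl group and the hydroxycyclobutyl ring stay on C6. Watch what happens around them: `Cc1cccc(OC[C:6](C2(O)CCC2)=[O:3])c1.[IrH+:7]<-1<-2<-3<-4<-5([O:2]CC[NH:1]1C)<-[cH]1[cH]2[cH]3[cH]5[cH-]41>>Cc1cccc(OC[C@@H:6](C2(O)CCC2)[OH:3])c1.[Ir+:7]<-1<-2<-3<-45(<-[cH]6[cH]4[cH]1[cH]2[cH-]63)[N:1](CC[O:2]5)C`

What happens here is the reduction of a carbonyl group by an iridium hydride and the amine bound beside it. Your eye goes to C6, the carbonyl carbon bonded to O3, then to the hydride H7 on Ir7 and the hydrogen H1 on N1. The source of both energies and geometries is a neural network potential named OrbMol v2. On the right you find a secondary alcohol at C6, with one configuration drawn there, and N1 still bonded to Ir7.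

What sits on the metal? At the start Ir7 carries cyclopentadienyl and an amino alkoxide. How do you read the drawing of those ligands? Arrows in the drawing mark atoms through which ligands lend electrons to the metal, and arrows from neighbouring carbons stand together for one side-on hold. Which atoms trade partners? As drawn, C6-H7 and O3-H1 form while Ir7-H7 and N1-H1 break. What is the overall charge? The whole is neutral, as the charges drawn on the metal and on its ring cancel. Do the partners drift apart at either end? The two drawn molecules make up one complex at the start and at the end.

Where is the hydride at the top of the path? The hydride still bridges metal and carbon at the transition state, nearer to carbon, while the proton is on the move. Follow H7 along the path. Ir7-H7 is 1.58 Å in the first minimum and 1.95 Å at the saddle point. C6-H7 is 1.19 Å at the saddle point and 1.10 Å in the second minimum. The angle Ir7-H7-C6 is 147° at the transition state.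

Now follow H1. N1-H1 moves from 1.02 Å in the first minimum to 1.18 Å at the transition state. The angle N1-H1-O3 is 168° in the transition state. In the second minimum O3-H1 measures 0.98 Å. No length is given for O3-H1 at the transition state, where the method is less certain.

What happens to the carbonyl group? O3-C6 runs from 1.21 Å through 1.34 Å in the transition state to 1.42 Å. And the chelate ring on the metal? Ir7-N1 measures 2.08 Å in the transition state, against 2.14 Å in the first minimum and 1.94 Å in the second minimum. Ir7-O2 runs from 2.05 Å through 1.99 Å at the saddle point to 1.96 Å.

Now turn to the energies. OrbMol v2 was fitted to ωB97M-V/def2-TZVPD; a small network trained at this level on like steps corrected the electronic energies. What do they leave aside? Electronic energies hold no zero-point energy, and a hydrogen moves in this step. Barriers are counted from the starting form, in gas-phase electronic energy. What does the step ask of you? You face a climb of 18.2 kcal/mol to the saddle point. Just one starting arrangement and conformer of the partners was followed. And the balance across the whole step? End minus start comes to 0.2 kcal/mol, and the two count as level.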